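In `C[C:3]([CH3:6])=[CH:10][C-:1](C)[N+:2]#[C:4]C(F)(F)F>>C[C:3](=[CH2:6])/[CH:10]=[C:1](C)\[N:2]=[CH:4]\C(F)(F)F` the bonds that have to be made and broken are H6-C4, which forms, and H6-C6, which breaks. As drawn, from left to right, this step is a [1,6] shift of hydrogen from a methyl group, cis to the dipole on the far carbon of the vinyl group, to the nitrile carbon of a C-vinyl nitrile ylide, giving a 2-azatriene. The reactant `C[C:3]([CH3:6])=[CH:10][C-:1](C)[N+:2]#[C:4]C(F)(F)F` is an open chain. C1 carries the formal negative charge and a methyl group, and it is bonded to N2 and C10. N2 carries the formal positive charge and a triple bond to C4, and C4 bears the trifluoromethyl group. C10 is a vinyl carbon with one hydrogen, joined by a double bond to C3. C3 bears two methyl groups: one is C6, which holds H6 and two further hydrogens, and the other is unlabelled. H6 passes from C6 to C4, the two ends of the chain of atoms C6, C3, C10, C1, N2, C4. In the product `[CH2:6]=[C:3](C)/[CH:10]=[C:1](C)\[N:2]=[CH:4]\C(F)(F)F` the formal charges are gone. C6-C3 rises to a double bond, giving a methylene end, C10-C1 rises to a double bond, C3-C10 drops to a single bond, and C4 now bears the former H6 and a double bond to N2. Counted from the reactant at its lowest located minimum: electronic energies, gas phase, geometries from B3LYP-D3(BJ)/def2-SVP throughout. This step's barrier is 12.5 kcal/mol at B3LYP-D3(BJ)/def2-SVP and 13.7 kcal/mol at B3LYP-D3(BJ)/def2-TZVP: it moves by +1.2 kcal/mol. The moves of 166 steps computed alike in its class have the median +1.4 kcal/mol; eight of ten of those steps lie between +1.1 kcal/mol and +1.7 kcal/mol: this step lies inside that span. On a next step computed alike the B3LYP-D3(BJ)/def2-SVP barrier and the class's median together estimate the barrier that B3LYP-D3(BJ)/def2-TZVP would give, allowance 0.3 kcal/mol: the sum lay that near in eight of ten or more of the steps counted. By themselves this step's two barriers differ by 1.2 kcal/mol; the class's median added gives a sum of 13.9 kcal/mol, 0.2 kcal/mol away: within the allowance. The 166 steps counted include this step.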